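Question: for the step `O=C1[C@]2([C@@H]3C[C@]3(C(C)C)C1)[C@@]1(C)C=C[C@@]3([C@@](C)(O)CC[C@@H]4[C:6](C(C[C@H]4[C@H]13)=O)=[CH2:5])C2.C[CH:9]C>>C1C[C@@](O)(C)[C@]23C=C[C@](C)([C@@]4(C2)[C@H]2[C@](C2)(CC4=O)C(C)C)[C@H]3[C@H]2[C@H]1[C:6]([CH2:5][CH:9](C)C)C(=O)C2`, which bonds change, what does the transition state look like, and how high does the barrier lie?

Answer: C5-C9 has to form, and C5-C6 becomes a single bond; nothing on the drawing breaks. C5 is the methylene carbon of the substrate and carries two hydrogens. C9 is the radical carbon of the isopropyl radical, with two methyl groups and one hydrogen on it. As drawn, the step is an addition of a carbon radical to the unsubstituted end of an alkene that bears a carbonyl group. The substrate has two carbonyl groups, and one of them is bonded directly to C6, the inner alkene carbon. In the product as drawn, C6 carries the unpaired electron, next to that carbonyl group, and C9 has four bonds.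

Two questions come from this reading of the structures. How close are C5 and C9 at the saddle point, and how much has C5-C6 stretched there? The substrate shows C5-C6 of length 1.33 Å at the start of the path. The optimised transition state has C5-C9 at 2.44 Å in the transition structure alongside a C5-C6 distance of 1.34 Å in the transition state. On the other side of the step stand a C5-C9 distance of 1.55 Å at the end of the path and a C5-C6 distance of 1.48 Å at the product end of the path.

What remains is the energy: what is the barrier, and where does the step finish? For these two questions, counting starts at the complex of the two partners, with gas-phase electronic energy. The structures and energies come from a neural network potential named OrbMol v2. The addition of C9 to C5 has a 5.3 kcal/mol barrier. The overall balance of the step is a -29.8 kcal/mol reaction energy between the minima at either end. Just one starting conformer and arrangement of the partners was followed. The potential was built to copy ωB97M-V with def2-TZVPD.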